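`Clc1cccc(/[CH:3]=[CH:1]/[CH2:5][B:9](Cl)Cl)c1`

We start with the groups around the reacting atoms: B9 carries two chlorine atoms and sits on the methylene carbon C5, C5 is joined to C1, and C3, at the other end of the double bond C1-C3, carries a chlorophenyl ring. Let us write the whole step on the board: `Clc1cccc(/[CH:3]=[CH:1]/[CH2:5][B:9](Cl)Cl)c1>>Clc1cccc([C@H:3]([B:9](Cl)Cl)[CH:1]=[CH2:5])c1`. Reading across the arrow, B9-C3 forms and B9-C5 breaks, while C1-C3 drops to a single bond and C5-C1 rises to a double bond. The step drawn here, read from left to right, is a 1,3-borotropic shift of an allylboron compound.

So we have one saddle point between these two structures. How high is it, and what exactly do we mean when we say "the barrier"? Let us fix our convention before we write any number down: here the level is ωB97M-V/def2-TZVP//B3LYP-D3(BJ)/def2-SVP in the gas phase, energies are told in electronic energy and a barrier is measured from the reactant at its lowest located minimum, save where something else is named. On that footing, the calculation places the saddle point at a 22.5 kcal/mol barrier above the reactant at its lowest located minimum, in electronic energy at ωB97M-V/def2-TZVP//B3LYP-D3(BJ)/def2-SVP in the gas phase.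

Now we go through the kinds of energy, one at a time. With zero-point energy in the count, we arrive at a 22.0 kcal/mol barrier above the reactant at its lowest located minimum, in electronic energy with zero-point energy at ωB97M-V/def2-TZVP//B3LYP-D3(BJ)/def2-SVP in the gas phase. Next on the board is enthalpy. The enthalpy of activation is the enthalpy difference between the saddle point and the reactant, which takes in the zero-point and thermal terms along with the electronic energy. Here the calculation has a 21.5 kcal/mol barrier above the reactant at its lowest located minimum, in enthalpy at ωB97M-V/def2-TZVP//B3LYP-D3(BJ)/def2-SVP in the gas phase. Free energy brings us to a 24.4 kcal/mol barrier above the reactant at its lowest located minimum, in free energy (harmonic, 1 atm) at ωB97M-V/def2-TZVP//B3LYP-D3(BJ)/def2-SVP in the gas phase. With the low modes treated after Grimme, we write down a 23.3 kcal/mol barrier above the reactant at its lowest located minimum, in free energy (low modes after Grimme, 1 atm) at ωB97M-V/def2-TZVP//B3LYP-D3(BJ)/def2-SVP in the gas phase. We can also compare kinds of energy at the geometry level. At B3LYP-D3(BJ)/def2-SVP in the gas phase, free energy (harmonic, 1 atm) in place of electronic energy raises the barrier, counted from the reactant at its lowest located minimum, by 1.9 kcal/mol. At B3LYP-D3(BJ)/def2-SVP in the gas phase, free energy (low modes after Grimme, 1 atm) in place of electronic energy moves the barrier, counted from the reactant at its lowest located minimum, by 0.8 kcal/mol: the two values count as about the same.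

We change the standard state next. The harmonic treatment now stands at a 24.4 kcal/mol barrier above the reactant at its lowest located minimum, in free energy (harmonic, 1 M) at ωB97M-V/def2-TZVP//B3LYP-D3(BJ)/def2-SVP in the gas phase. The Grimme treatment stands at a 23.3 kcal/mol barrier above the reactant at its lowest located minimum, in free energy (low modes after Grimme, 1 M) at ωB97M-V/def2-TZVP//B3LYP-D3(BJ)/def2-SVP in the gas phase.

From where do we count? The left side of the arrow holds one molecule, and the path has a minimum of its own at that end. The saddle point stands at a 22.5 kcal/mol barrier above the minimum at the reactant end of the path, in electronic energy at ωB97M-V/def2-TZVP//B3LYP-D3(BJ)/def2-SVP in the gas phase.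

Where does the step lead? The step has a 5.1 kcal/mol reaction energy between the minima at the two ends of the path, in electronic energy at ωB97M-V/def2-TZVP//B3LYP-D3(BJ)/def2-SVP in the gas phase. The geometry level has a 6.6 kcal/mol reaction energy between the minima at the two ends of the path, in electronic energy at B3LYP-D3(BJ)/def2-SVP in the gas phase.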